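`O=[C:2]1[CH:4]=[C:6](c2ncco2)[C@@H:9]1F`

The reactant is a four-membered ring built from C2, C4, C6 and C9. C2 is a carbonyl carbon, C4 is a ring CH joined by a double bond to C6, C6 carries an oxazolyl group, and C9 carries fluorine and hydrogen and is bonded to C2. The step as drawn is `O=[C:2]1[CH:4]=[C:6](c2ncco2)[C@@H:9]1F>>O=[C:2]=[CH:4]/[C:6](c1ncco1)=[CH:9]\F`. As drawn, from left to right, this step is an electrocyclic ring opening of a cyclobutenone to a vinylketene. Read off the two structures, the C2-C9 bond breaks, C2-C4 rises to a double bond, C6-C9 rises to a double bond and C4-C6 drops to a single bond. C2 becomes the central carbon of the ketene, and the four-membered ring is gone.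

From the structures, the forecaster reasoned that opening the small ring would pay for part of the cost. The forecaster argued that forming the ketene carbonyl would be the main help toward an accessible barrier. The fluorine on C9 should rotate as the ring opens, and that rotation should carry no strong penalty. The forecaster expected no large lowering of the barrier from it. The oxazolyl group on C6 should stabilise both ends about equally, so it should do little to the barrier. The forecaster expected the open form to lie above the reactant, since the loss of a proper carbonyl and the fluorine's preference for a saturated carbon would offset the gain from opening the ring.

How high is the saddle point? Unless something else is named, an energy here is an electronic energy at ωB97M-V/def2-TZVP on geometries from B3LYP-D3(BJ)/def2-SVP in the gas phase, and a barrier is counted from the reactant at its lowest located minimum. The calculation finds a barrier of 36.6 kcal/mol in electronic energy above the reactant at its lowest located minimum at ωB97M-V/def2-TZVP//B3LYP-D3(BJ)/def2-SVP in the gas phase. The blind forecast of 30.0 kcal/mol for the barrier in electronic energy above the reactant at its lowest located minimum at ωB97M-V/def2-TZVP//B3LYP-D3(BJ)/def2-SVP in the gas phase lies 6.6 kcal/mol under the calculated value.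

The first correction to the bare electronic energy is zero-point energy, which brings a barrier of 34.8 kcal/mol in electronic energy with zero-point energy above the reactant at its lowest located minimum at ωB97M-V/def2-TZVP//B3LYP-D3(BJ)/def2-SVP in the gas phase. The enthalpy of activation is the difference in enthalpy between the transition state and the reactant, the heat taken up on reaching the saddle point at constant pressure. For this quantity the computed result is a barrier of 34.8 kcal/mol in enthalpy above the reactant at its lowest located minimum at ωB97M-V/def2-TZVP//B3LYP-D3(BJ)/def2-SVP in the gas phase. Free energy comes next, and going from electronic energy to free energy (harmonic, 1 atm) at B3LYP-D3(BJ)/def2-SVP in the gas phase lowers the barrier, counted from the reactant at its lowest located minimum, by 1.8 kcal/mol. The corresponding result is a barrier of 34.8 kcal/mol in free energy (harmonic, 1 atm) above the reactant at its lowest located minimum at ωB97M-V/def2-TZVP//B3LYP-D3(BJ)/def2-SVP in the gas phase. Treating the low modes after Grimme yields a barrier of 34.7 kcal/mol in free energy (low modes after Grimme, 1 atm) above the reactant at its lowest located minimum at ωB97M-V/def2-TZVP//B3LYP-D3(BJ)/def2-SVP in the gas phase. Last comes the standard state, with a barrier of 34.8 kcal/mol in free energy (harmonic, 1 M) above the reactant at its lowest located minimum at ωB97M-V/def2-TZVP//B3LYP-D3(BJ)/def2-SVP in the gas phase and a barrier of 34.7 kcal/mol in free energy (low modes after Grimme, 1 M) above the reactant at its lowest located minimum at ωB97M-V/def2-TZVP//B3LYP-D3(BJ)/def2-SVP in the gas phase.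

The count can also start elsewhere, and that start gives a barrier of 36.6 kcal/mol in electronic energy above the minimum at the reactant end of the path at ωB97M-V/def2-TZVP//B3LYP-D3(BJ)/def2-SVP in the gas phase.

Where does the step lead? The path has a reaction energy of -3.4 kcal/mol in electronic energy between the minima at the two ends of the path at ωB97M-V/def2-TZVP//B3LYP-D3(BJ)/def2-SVP in the gas phase. The geometry method gives a reaction energy of -6.4 kcal/mol in electronic energy between the minima at the two ends of the path at B3LYP-D3(BJ)/def2-SVP in the gas phase. The calculation also reports a reaction energy of -4.5 kcal/mol in electronic energy between the separate, relaxed molecules of the two sides at ωB97M-V/def2-TZVP//B3LYP-D3(BJ)/def2-SVP in the gas phase. The blind forecast of 4.0 kcal/mol for the reaction energy in electronic energy between the separate, relaxed molecules of the two sides at ωB97M-V/def2-TZVP//B3LYP-D3(BJ)/def2-SVP in the gas phase lies 8.5 kcal/mol over the calculated value.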